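How high is the barrier for `C[c:4]1nc[cH:1][n:5][n:7]1.CC[C:2]#[CH:9]>>CC[c:2]1[c:4](C)nc[cH:1][cH:9]1.[N:5]#[N:7]`, and how far does that number differ from one level of theory to another?

Start with the bonds. C4-C2 and C1-C9 have to form, and C4-N7 and N5-C1 have to break. Now look at the partners. The six-membered ring of `C[c:4]1nc[cH:1][n:5][n:7]1` holds three nitrogens, and two of them, N5 and N7, are bonded to each other. C4 carries the methyl group and is bonded to N7, while C1 carries a hydrogen and is bonded to N5. In `[CH:9]#[C:2]CC`, C2 carries the ethyl group and C9 carries the terminal hydrogen. The methyl-bearing carbon therefore meets the ethyl-bearing carbon, and C1 meets C9. N5 and N7 leave the ring still bonded to each other, as `N#N`. What remains is `CCc1cccnc1C`, a six-membered ring with one nitrogen, in which the methyl and ethyl groups stand on neighbouring atoms.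

The step drawn here, read from left to right, is a Diels-Alder reaction of a triazine or pyridazine with an alkyne in which dinitrogen leaves in the same kinetic step. From the saddle point the path followed at this level leads down to the aromatic ring and N2 and passes the bicyclic adduct's geometry without stopping at a minimum.

The saddle point and the minima on both sides of it were optimised at B3LYP-D3(BJ)/def2-SVP, and every other level here is a single point on those geometries. Two questions are open. How high does the saddle point stand above the separated molecules? And how far does that height differ between levels?

Throughout, energies are given in electronic energy at B3LYP-D3(BJ)/def2-SVP in the gas phase, unless something else is named, and a barrier is counted from the separated molecules. The calculation gives a barrier of 21.1 kcal/mol in electronic energy above the separated molecules at B3LYP-D3(BJ)/def2-SVP in the gas phase. For the whole step it finds a reaction energy in electronic energy between the separate, relaxed molecules of the two sides at B3LYP-D3(BJ)/def2-SVP in the gas phase that comes to -95.9 kcal/mol.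

Start with the two levels that differ from the geometry's own only in the basis set. One of them yields a barrier of 20.0 kcal/mol in electronic energy above the separated molecules at B3LYP-D3(BJ)/6-31G(d)//B3LYP-D3(BJ)/def2-SVP in the gas phase. Its companion for the whole step is a reaction energy in electronic energy between the separate, relaxed molecules of the two sides at B3LYP-D3(BJ)/6-31G(d)//B3LYP-D3(BJ)/def2-SVP in the gas phase that comes to -96.2 kcal/mol.

The other basis set yields a barrier of 24.2 kcal/mol in electronic energy above the separated molecules at B3LYP-D3(BJ)/def2-TZVP//B3LYP-D3(BJ)/def2-SVP in the gas phase. Its companion for the whole step is a reaction energy in electronic energy between the separate, relaxed molecules of the two sides at B3LYP-D3(BJ)/def2-TZVP//B3LYP-D3(BJ)/def2-SVP in the gas phase that comes to -94.8 kcal/mol. As for the shift, going from B3LYP-D3(BJ)/def2-SVP to B3LYP-D3(BJ)/def2-TZVP//B3LYP-D3(BJ)/def2-SVP, in electronic energy in the gas phase, raises the barrier, counted from the separated molecules, by 3.1 kcal/mol.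

Two levels are left, and both differ from the geometry's own in the functional. What does M06-2X/6-31G(d) make of the saddle point? It gives a barrier of 21.9 kcal/mol in electronic energy above the separated molecules at M06-2X/6-31G(d)//B3LYP-D3(BJ)/def2-SVP in the gas phase. For the whole step there is a reaction energy in electronic energy between the separate, relaxed molecules of the two sides at M06-2X/6-31G(d)//B3LYP-D3(BJ)/def2-SVP in the gas phase that comes to -98.0 kcal/mol. As for the shift, going from B3LYP-D3(BJ)/def2-SVP to M06-2X/6-31G(d)//B3LYP-D3(BJ)/def2-SVP, in electronic energy in the gas phase, moves the barrier, counted from the separated molecules, by 0.8 kcal/mol, which counts as about the same.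

The remaining level gives the saddle point a barrier of 27.3 kcal/mol in electronic energy above the separated molecules at ωB97X-D/def2-TZVP//B3LYP-D3(BJ)/def2-SVP in the gas phase. The whole step has a reaction energy in electronic energy between the separate, relaxed molecules of the two sides at ωB97X-D/def2-TZVP//B3LYP-D3(BJ)/def2-SVP in the gas phase that comes to -97.1 kcal/mol. As for the shift, going from B3LYP-D3(BJ)/def2-SVP to ωB97X-D/def2-TZVP//B3LYP-D3(BJ)/def2-SVP, in electronic energy in the gas phase, raises the barrier, counted from the separated molecules, by 6.2 kcal/mol.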